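`[CH2:1]1[CH2:4][CH2:8][CH2:5][C:6]([CH2:3]1)([CH2:2]N/C(=N/c1cc(Cl)ccc1C)S)[C:9](=[O:7])O`

The carbon ring C6-C5-C8-C4-C1-C3 is what moves, and here it is in the whole molecule: `[CH2:1]1[CH2:4][CH2:8][CH2:5][C:6]([CH2:3]1)([CH2:2]N/C(=N/c1cc(Cl)ccc1C)S)[C:9](=[O:7])O`. The motion is a cyclohexane ring moving out of its chair. Nothing gets made or broken along the way, and start and end share one drawing. Walking round the ring, C6 bonds to C5 and C3, then C5 goes to C8, C8 to C4, C4 to C1, and C1 back to C3. Those last five ring atoms are plain methylene groups, and all the decoration sits on C6. One group there is C9, the carbon of a carboxylic acid, with O7 as its carbonyl oxygen. The other is C2, a methylene leading to a nitrogen, then a carbon bearing sulfur, then a second nitrogen and an aromatic ring with methyl and chloro groups. The energies and coordinates are those of a neural network potential, OrbMol v2. The drawing leaves a few things open, so here are my questions. Which of C2 and C9 stands axial in the chair? Is that chair the ring's best one? What shape does the ring reach, and how deep does its pucker go? Does the acid group sit still during the fold? What does the step cost?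

In the chair, C2 on C6 is equatorial and C9 on C6 is axial. A chair with an axial group need not be the lower of the ring's two chairs. The ring starts as a chair and ends as a twist-boat. The total pucker of the ring goes from 0.56 Å in the chair to 0.58 Å at the saddle and to 0.77 Å in the twist-boat. C6-C9 turns as well on the way. The potential approximates ωB97M-V in def2-TZVPD. Now for the energies. Barriers start from the starting minimum, as gas-phase electronic energy, if nothing else is said. The step has a barrier of 12.0 kcal/mol in electronic energy. A single initial conformer stands behind the barrier. The step ends 3.0 kcal/mol above its start in electronic energy. The twist-boat sits behind a return barrier of 9.0 kcal/mol in electronic energy. The thermal correction gives 12.0 kcal/mol as the free energy of activation at 298 K (low modes treated after Grimme). In free energy at 298 K the end lies at 3.1 kcal/mol against the start. This is the first leg of a ring inversion; the way on to the other chair was not computed.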